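Start with the drawing. The nitrone is `COC(=O)C[N+:7](=[CH2:8])[O-:9]`: C8 is a bare methylene end, N7 carries a short side chain ending in a methyl ester, and O9 sits on N7 with the formal negative charge. The same nitrone serves both members. In the pentafluorophenyl member the alkyne is `Fc1c(F)c(F)c([C:6]#[CH:3])c(F)c1F`: C3 is the terminal carbon and still holds its hydrogen, and C6 carries the pentafluorophenyl ring. In the 4-bromophenyl member the alkyne is `Brc1ccc([C:6]#[CH:3])cc1`, with the 4-bromophenyl ring on C6 and everything else unchanged.

The reaction as drawn for the first of these is `COC(=O)C[N+:7](=[CH2:8])[O-:9].Fc1c(F)c(F)c([C:6]#[CH:3])c(F)c1F>>COC(=O)C[N:7]1[CH2:8][C:6](c2c(F)c(F)c(F)c(F)c2F)=[CH:3][O:9]1`. Two new bonds form, C8-C6 and O9-C3, and a ring of five atoms closes through N7. C8-N7 drops to a single bond, and the triple bond C6-C3 becomes a double bond. The group that varies sits directly on C6, an atom that gains a bond.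

From these structures the forecaster reasoned that the nitrone would act as the electron-rich partner and the alkyne as the electron-poor one. Anything that pulled density out of the triple bond should then bring the barrier down. A single para bromine was expected to withdraw mildly. Five fluorines were expected to withdraw strongly and to make C3 more electrophilic. The forecaster concluded that the pentafluorophenyl member would have the lower barrier, and it guessed the size of the gap.

For the energies, the level is ωB97M-V/def2-TZVP//B3LYP-D3(BJ)/def2-SVP in the gas phase, the energies are given in electronic energy and a barrier is counted from the separated molecules, unless something else is named. On the order of the two barriers, the blind forecast that the pentafluorophenyl member would have the lower barrier holds: the barrier in electronic energy above the separated molecules at ωB97M-V/def2-TZVP//B3LYP-D3(BJ)/def2-SVP in the gas phase for the 4-bromophenyl member, 10.8 kcal/mol, is higher than that for the pentafluorophenyl member, 8.2 kcal/mol. The blind forecast of 3.0 kcal/mol for the gap by which the pentafluorophenyl member would lie below the other, both barriers taken in electronic energy above the separated molecules at ωB97M-V/def2-TZVP//B3LYP-D3(BJ)/def2-SVP in the gas phase, came out 0.4 kcal/mol too large, which counts as a hit. Set side by side in the calculation, the barrier in electronic energy above the separated molecules at ωB97M-V/def2-TZVP//B3LYP-D3(BJ)/def2-SVP in the gas phase of the 4-bromophenyl member lies 2.6 kcal/mol above that of the pentafluorophenyl member.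

Now the two transition states, one bond at a time. The group stands on C6. The bond to ask about next is C8-C6. C8-C6 at the transition state of the pentafluorophenyl member, 2.32 Å, is longer than that bond at the transition state of the 4-bromophenyl member, 2.27 Å.

For the progress of the bonds, bond orders are Wiberg bond orders in the IAO basis, at B3LYP-D3(BJ)/def2-SVP. Turning to O9-C3 and to how far each new bond has come, the two members are about the same in the O9-C3 distance, the share of its change in bond order that C8-C6 has made and the share of its change in bond order that O9-C3 has made, all at the transition state. Each member can also be read on its own: O9-C3 and C8-C6 are about equally far along at the transition state of the pentafluorophenyl member, and O9-C3 and C8-C6 are about equally far along at the transition state of the 4-bromophenyl member. As for the position on the path, the transition state is early in both members.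

At the product end of the path, the reaction energy in electronic energy between the separate, relaxed molecules of the two sides at ωB97M-V/def2-TZVP//B3LYP-D3(BJ)/def2-SVP in the gas phase for the pentafluorophenyl member, -56.4 kcal/mol, is lower than that for the 4-bromophenyl member, -53.2 kcal/mol. A second set of barriers stands beside these: the barrier in electronic energy above the separated molecules at B3LYP-D3(BJ)/def2-SVP in the gas phase for the pentafluorophenyl member, 1.8 kcal/mol, is lower than that for the 4-bromophenyl member, 4.9 kcal/mol.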